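Begin with me at the reactant end of the path, before any bond has started to change. Take the reaction as drawn: `CC(=O)/[CH:6]=[CH:3]/[CH2:5][S@@:9](C)=[O:4]>>CC(=O)[C@@H:6]([CH:3]=[CH2:5])[O:4][S:9]C`. The step drawn here, read from left to right, is a [2,3]-sigmatropic rearrangement of an allylic sulfoxide or selenoxide (the Mislow-Evans type).

What do you have on the left? You have an open chain with a ketone at one end and a sulfoxide at the other. Walk along it by the labels. An acetyl group stands on C6, and C6 also carries one hydrogen. C6 is doubly bonded to C3, which carries one hydrogen as well, and that double bond is drawn trans. C3 is joined to the methylene carbon C5. C5 is bonded to the sulfur S9. S9 carries a methyl group and the doubly bonded oxygen O4, and it is drawn as a stereocentre.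

And on the right? C6 is now the stereocentre. It carries the acetyl group, one hydrogen, the oxygen O4 and the carbon C3. C3 and C5 make up a vinyl group, with C5 as its terminal methylene. O4 bridges C6 and S9, and S9 has the methyl group as its one other partner.

Which bonds change to get you from left to right? One bond forms and one breaks. C6-O4 forms: the sulfoxide oxygen gains the carbon that bears the acetyl group. C5-S9 breaks: the sulfur parts from the methylene carbon. Three further bonds change their order. C3-C5 rises to a double bond. C6-C3 drops to a single bond. S9-O4 drops to a single bond.

What about the groups around these atoms? The acetyl group stays on C6 from end to end, and the methyl group stays on S9. So the carbonyl carbon of the ketone is a direct neighbour of C6 on both sides of the arrow.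

What lies between the two ends? A saddle point, at which C6, C3, C5, S9 and O4 form a ring of five atoms, and in that transition state the carbonyl group of the ketone lies s-cis to the reacting C6-C3 double bond.

How far a bond has come means the share that it has made of its change in Wiberg bond order between the path's two ends; energies are electronic, at B3LYP-D3(BJ)/def2-SVP, in the gas phase, counted from the minimum at the reactant end of the path. The step has a barrier of 11.8 kcal/mol and a reaction energy of -4.5 kcal/mol. The saddle point in numbers: C6-O4 2.04 Å (bond order 0.38) and C5-S9 2.63 Å (bond order 0.26). 53%: so far, on the mean, the two forming and breaking bonds have come at the saddle point; over 96 steps of the class, computed alike, the median is 45%, and the middle eight tenths run from 39% to 49%: this step lies over the upper end of that span. Of these steps the half with a reaction energy of -10.2 kcal/mol or under has its saddle points at a median of 43%, the other half at 47%: in this class the bonds have come less far at the saddle points of the more downhill steps; this step is of the less downhill half. Three classes, computed alike and ordered by their median reaction energies, each with that median and, behind it, the median of how far the bonds have come at its saddle points: a hydride shift from boron to carbon in the Lewis adduct of a borane and a carbonyl compound, 180 steps: -37.6 kcal/mol, 11%; this step's class, 96 steps: -10.2 kcal/mol, 45%; an electrocyclic ring opening of a cyclobutene, 210 steps: -9.5 kcal/mol, 45%. On a next step of this step's class allow for 6 points to either side of the class's median: eight of ten or more of its steps lie within that; less far the more downhill that next step is. Oxidised sulfur needs a larger basis than def2-SVP. With the geometries unchanged, a better level, ωB97M-V/def2-TZVP, gives this step a barrier of 25.9 kcal/mol and a reaction energy of +4.5 kcal/mol. In electronic energy the step is therefore uphill, not downhill. At ωB97M-V/def2-TZVP the median reaction energy for this step's class would be about -1 kcal/mol in place of -10.2 kcal/mol. In solution an allylic sulfoxide is as a rule more stable than its sulfenate, so that rearrangement usually runs slightly uphill.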